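Question: which bonds does the step `N#C/[CH:5]=[CH:3]/Cl.FC(F)(F)[C:4](=[O:1])[O:10][OH:2]>>N#C[C@@H:5]1[C@@H:3](Cl)[O:2]1.FC(F)(F)[C:4]([OH:1])=[O:10]` make and break, and between which named atoms?

Answer: C5 carries the cyano group and C3 a chlorine atom, each carbon also has one hydrogen, and the two carbons share the double bond of the alkene. The other reactant is trifluoroperacetic acid: C4 carries the trifluoromethyl group, a double bond to O1 and a single bond to O10, and the chain runs on from O10 to O2 and then to H2. As drawn, from left to right, this step is an epoxidation of an alkene by a peracid (the Prilezhaev reaction). Two molecules stand on the product side. One is an epoxide, a three-membered ring of C5, C3 and O2. The other is trifluoroacetic acid. C5-O2 and C3-O2 are new bonds and O2-O10 breaks, so O2 passes from O10 to the two alkene carbons. O2-H2 breaks and H2-O1 forms, so H2 passes from O2 to O1. C5-C3 drops to a single bond, as does C4-O1, and O10-C4 rises to a double bond.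

One set of geometries, optimised at B3LYP-D3(BJ)/def2-SVP, serves both levels; by reaction energy is meant the difference between the separate, relaxed molecules of the two sides; the comparison is of electronic energies in the gas phase. This step's reaction energy is -46.0 kcal/mol at B3LYP-D3(BJ)/def2-SVP and -43.3 kcal/mol at B3LYP-D3(BJ)/def2-TZVP: a shift of +2.7 kcal/mol. In this class, with 503 steps counted, shifts run from +2.3 kcal/mol to +3.4 kcal/mol in eight cases of ten, with a median of +2.8 kcal/mol; this step is among those counted and lies inside that span. For a further step of this class, add 2.8 kcal/mol to the value at B3LYP-D3(BJ)/def2-SVP, and the result estimates that step's reaction energy at B3LYP-D3(BJ)/def2-TZVP, give or take 0.6 kcal/mol, that span's farthest reach from its median; that margin is on the change of level alone. Worked on this step, -46.0 kcal/mol plus 2.8 kcal/mol makes -43.2 kcal/mol, where B3LYP-D3(BJ)/def2-TZVP gives -43.3 kcal/mol; the difference, 0.1 kcal/mol, is inside the margin.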